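`CC(C)(C)[S@:7](=[O:5])[S:6][CH2:4]c1cc(F)cc(F)c1>>CC(C)(C)[S:7][OH:5].Fc1cc(F)cc([CH:4]=[S:6])c1`

`CC(C)(C)[S@@:7](=[O:5])[S:6][CH2:4]C1OCCO1>>CC(C)(C)[S:7][OH:5].C1COC([CH:4]=[S:6])O1`

The pair shown is made of two reactions of a single class: each time, from left to right as drawn, a syn elimination of a thiosulfinate over five centres, giving a thiocarbonyl compound and a sulfenic acid.

Each reaction has one molecule on its left-hand side and two on its right-hand side. On the left-hand side, S7 carries a tert-butyl group, a double bond to O5 and a single bond to S6. S6 is bonded to C4, and C4 carries H4, a second hydrogen and the group that differs between the two reactions. The right-hand side holds a sulfenic acid, in which the tert-butyl group stands on S7 and O5 links S7 to H4. Beside it stands a thiocarbonyl compound, in which C4 is doubly bonded to S6 and carries one hydrogen and the differing group. In both reactions, H4-O5 is the new bond, while H4-C4 breaks and S6-S7 breaks. C4-S6 rises to a double bond, and S7-O5 drops to a single bond. The group on C4 is the one change from member to member. In the 3,5-difluorophenyl member it is a benzene ring bonded to C4 through a ring carbon, and its two fluorine atoms stand on ring carbons with no bond to C4. In the 1,3-dioxolan-2-yl member it is a five-membered ring of two oxygen atoms and three carbon atoms, bonded to C4 through the carbon that carries both oxygen atoms. On each side of each reaction, this group stands directly on C4, an atom whose bonds change.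

Neither the level nor the medium changes: each number is a reaction energy at B3LYP-D3(BJ)/def2-SVP in the gas phase; the four numbers rest on the structures optimised at B3LYP-D3(BJ)/def2-SVP, on which the harmonic frequencies are computed at the same level; lower means further towards the negative; at 1.0 kcal/mol or less apart, two reaction energies are too close to call; right-hand side less left-hand side, taken between the separate, relaxed molecules of the two sides: that is either member's reaction energy; zero-point correction means adding, for each molecule, the energy that its harmonic vibrations keep at absolute zero.

The 3,5-difluorophenyl member has a reaction energy of 15.4 kcal/mol in electronic energy, the 1,3-dioxolan-2-yl member one of 25.1 kcal/mol: the 3,5-difluorophenyl member is lower in reaction energy by 9.7 kcal/mol.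

The 3,5-difluorophenyl member's reaction energy in the zero-point-corrected energy amounts to 13.6 kcal/mol, the 1,3-dioxolan-2-yl member's to 22.7 kcal/mol; the 3,5-difluorophenyl member's reaction energy is the lower of the two, by 9.1 kcal/mol.

The 1,3-dioxolan-2-yl member's reaction energy less the 3,5-difluorophenyl member's equals the energy of an exchange on paper, in which the 1,3-dioxolan-2-yl member's reaction runs forwards and the 3,5-difluorophenyl member's backwards.

As the kind of energy changes, the 3,5-difluorophenyl member's reaction energy shifts by -1.8 kcal/mol, the 1,3-dioxolan-2-yl member's by -2.4 kcal/mol; the difference reads +9.7 kcal/mol in electronic energy and +9.1 kcal/mol in the zero-point-corrected energy and so changes by 0.6 kcal/mol.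

Within the class (82 counted pairs from 64 reactions), by size, reaction energies shift by 2.6 kcal/mol in the median and differences change by 0.1 kcal/mol; eight in ten differences change by no more than 0.3 kcal/mol; ranking is possible in electronic energy for 65 pairs: in the zero-point-corrected energy the ranking comes out the same in 63, opposite in none, too close to call in 2; the pairs counted for the class include this pair.

Looking ahead to the next pair of this class, the difference in the zero-point-corrected energy can be put equal to the one in electronic energy, a rule that is off by 0.3 kcal/mol or less eight times out of ten; of the 65 ranked pairs the ranking survives in 63; for a single reaction energy the median shift is 2.6 kcal/mol: at least twice a difference's 0.1 kcal/mol; agreement between the two settings is counted; the accuracy of the harmonic treatment is a separate matter.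

Held against that rule, this pair's difference changes by 0.6 kcal/mol, outside the rule's 0.3 kcal/mol; in electronic energy as in the zero-point-corrected energy, the lower reaction energy belongs to the 3,5-difluorophenyl member.

How often such an estimate holds was counted on some computed cases of the class; for further cases it may hold less often.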